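The diene `[CH2:1]=[CH:2][C:9](=[CH2:7])S(C)(=O)=O` carries a methylsulfonyl group on the inner carbon C9, which is joined to the methylene end C7 and to C2. C2 in turn is joined to the other methylene end, C1. The partner `C[N:3]=[O:6]` has a methyl group on N3, and N3 is doubly bonded to O6.

What must happen to reach `C[N:3]1[CH2:1][CH:2]=[C:9](S(C)(=O)=O)[CH2:7][O:6]1`? C1-N3 forms and C7-O6 forms, C2-C9 rises to a double bond, C1-C2, C7-C9 and N3-O6 drop to single bonds, and a six-membered ring with nitrogen and oxygen side by side results.

How high should the climb be? The forecaster reasoned that the sulfonyl group makes the diene electron-poor. It reasoned that the nitroso partner is electron-poor too, so that the pairing should cost something against a plain hydrocarbon diene. The forecaster thought the weak pi bond of the nitroso group would still keep the partner very reactive. It expected some further cost from turning the diene into its cisoid shape.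

And the energy of the reaction? The forecaster argued that two new sigma bonds would replace one carbon-carbon pi bond and the weak nitrogen-oxygen pi bond. It expected a strongly exothermic step, tempered by the puckered ring and by the lost conjugation of the diene.

A convention comes before any energy: barriers are counted from the separated molecules; unless something else is named they are given in electronic energy, in the gas phase, at ωB97M-V/def2-TZVP//B3LYP-D3(BJ)/def2-SVP.

For the endo saddle point the calculation finds a 10.0 kcal/mol barrier in electronic energy above the separated molecules at ωB97M-V/def2-TZVP//B3LYP-D3(BJ)/def2-SVP in the gas phase. On that height, the blind forecast of 14.0 kcal/mol for the barrier in electronic energy above the separated molecules at ωB97M-V/def2-TZVP//B3LYP-D3(BJ)/def2-SVP in the gas phase came out 4.0 kcal/mol too high.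

The ring product lies at a reaction energy of -34.9 kcal/mol in electronic energy between the separate, relaxed molecules of the two sides at ωB97M-V/def2-TZVP//B3LYP-D3(BJ)/def2-SVP in the gas phase. The blind forecast of -30.0 kcal/mol for the reaction energy in electronic energy between the separate, relaxed molecules of the two sides at ωB97M-V/def2-TZVP//B3LYP-D3(BJ)/def2-SVP in the gas phase came out 4.9 kcal/mol too high.

From where else can the climb be counted? The two partners form a complex on their way in, and from it the same saddle point stands as a 14.2 kcal/mol barrier in electronic energy above the complex of the two partners at ωB97M-V/def2-TZVP//B3LYP-D3(BJ)/def2-SVP in the gas phase.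

What do other levels make of the same geometries? Set side by side, the barrier in electronic energy above the separated molecules in the gas phase, always with the saddle point and the minima on both sides as optimised at B3LYP-D3(BJ)/def2-SVP, comes to 0.5 kcal/mol at B3LYP-D3(BJ)/def2-SVP, 1.3 kcal/mol at B3LYP-D3(BJ)/6-31G(d), 8.2 kcal/mol at ωB97X-D/6-311+G(d,p), 9.7 kcal/mol at ωB97X-D/def2-TZVP and 10.0 kcal/mol at ωB97M-V/def2-TZVP.

What does a surrounding medium do? In the one case, going from the gas phase to a conductor-like polarizable continuum model of acetonitrile at B3LYP-D3(BJ)/def2-SVP, in electronic energy, raises the barrier, counted from the separated molecules, by 1.7 kcal/mol. In the other, going from the gas phase to the SMD (solvation model based on density) continuum model of toluene at B3LYP-D3(BJ)/def2-SVP, in electronic energy, moves the barrier, counted from the separated molecules, by 0.4 kcal/mol, which counts as about the same.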